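`c12c(nc(cc1C)C)n(c(=O)cc2)CC[N:5](C1CCCCC1)[CH:1]1[CH2:2][CH2:7][CH2:3][CH2:6][CH2:4]1`

Beside the moving ring stands a tertiary amine nitrogen, N5, bonded to C1. That nitrogen also carries a second cyclohexyl ring and an ethylene chain, and the chain runs to the ring nitrogen of a fused bicyclic lactam with methyl groups on its pyridine ring. The molecule is `c12c(nc(cc1C)C)n(c(=O)cc2)CC[N:5](C1CCCCC1)[CH:1]1[CH2:2][CH2:7][CH2:3][CH2:6][CH2:4]1`. What happens here is a cyclohexane ring passing out of its chair. The ring in question runs C1-C2-C7-C3-C6-C4, and C4 joins back to C1. Only C1 bears a substituent, and every other ring carbon is a methylene. C2 and C4 flank C1, C7 and C6 flank C3, and C3 lies opposite C1 across the ring. The folding therefore belongs to the torsions about these ring bonds, while the second cyclohexyl ring, the chain and the lactam ride along as passengers on N5. Both energies and geometries are those of a neural network potential named OrbMol v2. The drawing gives connections alone and leaves the shape open. Which way does N5 point from C1 at the start? What shape does the ring take once it has left the chair? How deeply is the ring puckered at each stage? How much energy does the passage cost, how much does the way back cost, and where does the step end? The potential aims to copy ωB97M-V in def2-TZVPD. Now the answers can be taken in order. In the chair, N5 on C1 is equatorial. The two minima are a chair and a boat-like form. The total pucker of the ring is 0.58 Å in the chair, 0.59 Å at the transition state and 0.78 Å in the boat-like form. Barriers count from the starting form, in gas-phase electronic energy, unless said otherwise. On leaving the chair, the ring crosses a barrier of 10.8 kcal/mol in electronic energy. The barrier is that of a single starting conformer. Adding the thermal terms gives a free energy barrier of 10.8 kcal/mol at 298 K (low modes after Grimme). From its end point the ring faces a return barrier of 4.9 kcal/mol in electronic energy. The step ends 5.9 kcal/mol above its start in electronic energy. The free energy of the step at 298 K comes to 5.7 kcal/mol. The step stops short of the opposite chair, which was not calculated.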